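How much of the new ring is already there when this step crosses its saddle point?

The step as drawn is `[CH:2]#[N+:5][NH-:1].FC(F)(F)[C:8]#[N:7]>>FC(F)(F)[c:8]1[nH:1][n:5][cH:2][n:7]1`.

The step drawn here, read from left to right, is a 1,3-dipolar cycloaddition of a nitrile imine to a nitrile.

Partner A is `[CH:2]#[N+:5][NH-:1]`, which bears N1, C2 and N5, and partner B is `[N:7]#[C:8]C(F)(F)F`, which bears N7 and C8.

What do the structures show? Partner A is a chain of three atoms. C2 carries one hydrogen and is triple-bonded to N5, which bears a formal positive charge. N5 is joined to N1, which bears a formal negative charge and one hydrogen. In partner B, C8 is triple-bonded to N7, and the trifluoromethyl group sits on C8, one of the reacting atoms.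

The product is a five-membered ring that still carries the trifluoromethyl group on C8. Two bonds have to form, C2-N7 and N1-C8, and no bond is drawn as breaking. Both hydrogens stay on their atoms, N1 and C2.

How long are the two new bonds at the saddle point? The optimised structure has 2.32 Å for C2-N7 and 2.13 Å for N1-C8 at the transition state. In the finished ring the calculation has C2-N7 measuring 1.36 Å at the product end of the path and N1-C8 measuring 1.35 Å.

Bond orders are Wiberg bond orders in the IAO basis and charges are IAO charges, at B3LYP-D3(BJ)/def2-SVP. How far has each new bond come at that point? C2-N7 stands at 16% of its change in bond order at the transition state, and N1-C8 stands at 20% of its change in bond order. At the transition state, N1-C8 and C2-N7 are about equally far along. The pair of forming bonds shows a synchronicity of 0.88 at the transition state.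

What has happened inside the partners meanwhile? The calculation has N5-N1 with a bond order of 1.42 at the transition state, C2-N5 with a bond order of 2.22 and N7-C8 with a bond order of 2.63.

What motion carries the system across? The saddle point has a single imaginary frequency of 335i cm-1. C2-N7 makes up 51% of the stretching of the two forming bonds in the imaginary mode, and N1-C8 makes up 49% of the stretching of the two forming bonds in the imaginary mode.

Where does this structure lie on the path? The saddle point is early, and the path runs in one stage.

Which partner gives up electrons on the way there? Partner A has given up 0.15 e of charge at the transition state, and partner B has taken up 0.15 e of charge at the transition state.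

Next come the energies: barriers are counted from the complex of the two partners; unless something else is named they are given in electronic energy, in the gas phase, at ωB97M-V/def2-TZVP//B3LYP-D3(BJ)/def2-SVP.

How do the frontier orbitals of the partners line up? The gap from the HOMO of partner A to the LUMO of partner B at B3LYP-D3(BJ)/def2-SVP, 5.6 eV, is smaller than the gap from the HOMO of partner B to the LUMO of partner A at B3LYP-D3(BJ)/def2-SVP, 10.0 eV.

What does it cost to bend each partner into shape? The electronic distortion energy of partner B at B3LYP-D3(BJ)/def2-SVP in the gas phase, 5.5 kcal/mol, is smaller than that of partner A, 12.4 kcal/mol. Against that cost stands an electronic interaction energy of -16.9 kcal/mol between the two distorted partners at the transition state at B3LYP-D3(BJ)/def2-SVP in the gas phase.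

How high is the climb, then? The step has to pass an 8.3 kcal/mol barrier in electronic energy above the complex of the two partners at ωB97M-V/def2-TZVP//B3LYP-D3(BJ)/def2-SVP in the gas phase.

Where does the step end? It closes with a -87.7 kcal/mol reaction energy in electronic energy between the minima at the two ends of the path at ωB97M-V/def2-TZVP//B3LYP-D3(BJ)/def2-SVP in the gas phase.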